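Put this on the board and read it with me: `[CH:7]#[N+:3][NH-:8].C1C[CH:2]=[C:6](C2OCCO2)C1>>C1C[C@H:2]2[NH:8][N:3]=[CH:7][C@@:6]2(C2OCCO2)C1`. The forecaster's first thought on seeing these structures was that the carbon end of the three-atom unit should be its stronger-bonding end. As drawn, from left to right, this step is a 1,3-dipolar cycloaddition of a nitrile imine to an alkene. Partner A is `[CH:7]#[N+:3][NH-:8]`, which bears N3, C7 and N8, and partner B is `[CH:2]1=[C:6](C2OCCO2)CCC1`, which bears C2 and C6.

Stay with the drawing for a moment. C7-C6 and N8-C2 are the new bonds, and they close a ring of five atoms: C7, N3, N8, C2 and C6. That new ring is fused to the five-membered carbon ring of partner B. C6 carries the cyclic acetal group and two ring carbons, while C2 carries one hydrogen and one further ring carbon.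

What should you make of that difference between C6 and C2? The forecaster reasoned that the groups around C6 would push C7 outward. It expected N8 to approach C2 more closely. The two lengths were expected to lie close to each other, with C7-C6 the longer one.

How high should the climb be? The forecaster reasoned that this partner A would distort easily and that a substituted ring alkene would add somewhat to the cost. And what about the look of the transition state? It pictured a central one, standing midway between reactants and product.

Now you turn to the calculation. For every energy from here on, unless something else is named, barriers are counted from the complex of the two partners and given in electronic energy with zero-point energy, in the gas phase, at M06-2X/def2-TZVP//B3LYP-D3(BJ)/def2-SVP. So how high is the climb? The calculation gives a barrier that comes to 13.9 kcal/mol above the complex of the two partners, in electronic energy with zero-point energy at M06-2X/def2-TZVP//B3LYP-D3(BJ)/def2-SVP in the gas phase. The blind forecast of 11.0 kcal/mol for the barrier in electronic energy with zero-point energy above the complex of the two partners at M06-2X/def2-TZVP//B3LYP-D3(BJ)/def2-SVP in the gas phase turned out 2.9 kcal/mol too low. The step ends with a reaction energy that comes to -56.2 kcal/mol between the minima at the two ends of the path, in electronic energy with zero-point energy at M06-2X/def2-TZVP//B3LYP-D3(BJ)/def2-SVP in the gas phase.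

Next, take the carbon-carbon bond in the optimised structure, which has C7-C6 measuring 2.33 Å at the transition state. The forecast of 2.32 Å for C7-C6 turned out 0.01 Å too short, which counts as a hit. On the other side of the new ring, the same structure has N8-C2 measuring 2.46 Å. The forecast of 2.24 Å for N8-C2 turned out 0.22 Å too short. So the guess that C7-C6 would be the longer of the two forming bonds does not hold. For comparison, the finished ring has C7-C6 measuring 1.52 Å at the product end of the path and N8-C2 measuring 1.48 Å.

Which frontier orbitals face each other here? Partner A offers the HOMO of partner A at -6.5 eV at B3LYP-D3(BJ)/def2-SVP and the LUMO of partner A at -0.7 eV at B3LYP-D3(BJ)/def2-SVP. Partner B offers the HOMO of partner B at -6.6 eV at B3LYP-D3(BJ)/def2-SVP and the LUMO of partner B at 0.3 eV at B3LYP-D3(BJ)/def2-SVP. Put the two pairings side by side and you get this: the gap from the HOMO of partner A to the LUMO of partner B at B3LYP-D3(BJ)/def2-SVP, 6.8 eV, is larger than the gap from the HOMO of partner B to the LUMO of partner A at B3LYP-D3(BJ)/def2-SVP, 5.9 eV.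

Before you go on to electrons and bonds, one convention: bond orders are Wiberg bond orders in the IAO basis and charges are IAO charges, at B3LYP-D3(BJ)/def2-SVP. Does charge pass from one partner to the other? The calculation assigns a net charge of 0.02 e on partner A at the transition state and a net charge of -0.02 e on partner B at the transition state. Now look at the terminal atoms of partner A. You find C7 with a charge of -0.21 e at the reactant end of the path and, in the same molecule, N8 with a charge of -0.44 e. Moving on to the saddle region, the atoms carry C7 with a charge of -0.13 e at the transition state and N8 with a charge of -0.39 e.

What has become of the bonds already drawn in the partners? The transition state has C7-N3 with a bond order of 2.15, C6-C2 with a bond order of 1.62 and N3-N8 with a bond order of 1.46. And the new bonds? Here you read C7-C6 with a bond order of 0.23 and N8-C2 with a bond order of 0.20. C7-C6 and N8-C2 are about equally far along at the transition state. C7-C6 stands at 23% of its change in bond order at the transition state, and N8-C2 stands at 21% of its change in bond order. Along the path the bonds change in one stage. The two forming bonds have made 22% of their change in bond order on average at the transition state. That leaves the look of the transition state: the blind forecast that the transition state would be central does not hold: this is an early transition state.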